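`Oc1[n-:7][c+:6](O)[nH:3][cH:8]1`

The bonds change within a ring of three atoms: N3, C8 and the hydrogen H8 that passes between them. The reactant is `Oc1[n-:7][c+:6](O)[nH:3][cH:8]1`, a five-membered ring holding two nitrogen atoms and three carbon atoms. N3 is joined in that ring to C8 on one side and to C6 on the other, and it already bears one hydrogen of its own. C6 carries a hydroxyl group and a formal positive charge, and its other ring neighbour, N7, carries a formal negative charge. C8 holds H8, and the carbon next to C8 carries the second hydroxyl group. The product is `OC1=[C-:8][NH2+:3][C+:6](O)[N-:7]1`. Here the former H8 stands on N3, so N3 has two hydrogens and a formal positive charge, while C8 has no hydrogen and a formal negative charge. Read off the two drawings, the event is a shift of hydrogen between neighbouring ring atoms: C8-H8 breaks and N3-H8 forms. C8 and N3 stay bonded to each other throughout, which closes the triangle with H8 at its apex.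

Several things are open. How high does the energy stand along such a shift? Where on the path does the transition state lie? Does the path run through one stage or through several? How do the two bonds to H8 compare at the top?

Some conventions are needed for what comes next: the bond orders are of Wiberg's kind, in the IAO basis and the charges are IAO charges. For the energies, barriers are counted from the minimum at the reactant end of the path; unless something else is named they are given in electronic energy, in the gas phase, at B3LYP-D3(BJ)/def2-SVP.

The place to look near the reactant end is H8 and its two distances, one to the carbon that holds it and one to the nitrogen beside it. The calculation gives the following position there: 10% into the stretch of the path in which the bonds change, the electronic energy at B3LYP-D3(BJ)/def2-SVP in the gas phase stands at 61.6 kcal/mol above the minimum at the reactant end of the path; N3-H8 is 1.58 Å long (bond order 0.06), C8-H8 is 1.15 Å long (0.85).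

The next thing to ask is where the top of the path stands. According to the calculation, the transition state comes at 64% of the stretch of the path in which the bonds change, and judged by how far the bond changes have come, the transition state is late. As for the two bonds to H8 at that point, C8-H8 and N3-H8 are about equally far along at the transition state. On the shape of the whole profile the calculation finds that the path has a single stage.

The height of the top is then the quantity of interest. The calculation gives a barrier of 96.7 kcal/mol in electronic energy above the minimum at the reactant end of the path at B3LYP-D3(BJ)/def2-SVP in the gas phase. On the same geometries, a second treatment of the energy gives a barrier of 93.0 kcal/mol in electronic energy above the minimum at the reactant end of the path at ωB97M-V/def2-TZVP//B3LYP-D3(BJ)/def2-SVP in the gas phase.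

What remains is the product end, where H8 is to be sought on N3 and its distance to the bare C8 is the one to read. There the calculation finds that 99% into the stretch of the path in which the bonds change, the electronic energy at B3LYP-D3(BJ)/def2-SVP in the gas phase stands at 92.8 kcal/mol above the minimum at the reactant end of the path; N3-H8 is 1.04 Å long (bond order 0.82), C8-H8 is 1.88 Å long (0.05).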